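`Clc1ccc(-c2ccccc2[C:4]2=[CH:8][C:1](=[O:7])[C:3](=[O:10])[O:2]2)cc1`

A: Start with the five-membered ring as drawn. C3 carries the carbonyl oxygen O10 and is bonded to the ring oxygen O2 and to C1. C1 carries the carbonyl oxygen O7 and is bonded to C8. C4 is double-bonded to C8, is bonded to O2, and bears an aryl ring. The ortho position of that aryl ring holds a second aryl ring with a chlorine on it.

B: And what happens to that ring?

A: The whole reaction, with labels on the reacting atoms, is `Clc1ccc(-c2ccccc2[C:4]2=[CH:8][C:1](=[O:7])[C:3](=[O:10])[O:2]2)cc1>>Clc1ccc(-c2ccccc2[C:4]([CH:8]=[C:1]=[O:7])=[O:2])cc1.[C-:3]#[O+:10]`. As drawn, from left to right, this step is a loss of carbon monoxide from a furan-2,3-dione to an alpha-oxoketene.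

B: Which bonds change in the drawing?

A: O2-C3 breaks and C3-C1 breaks, so C3 leaves with O10. O2-C4 rises to a double bond, C1-C8 rises to a double bond, C3-O10 rises to a triple bond, and C8-C4 drops to a single bond.

B: What would someone holding only these structures have said?

A: The forecaster reasoned that both ring bonds at C3 should break in one event. It argued that C3 was already close to a carbon monoxide unit in character. It expected the fragment to depart with little reorganization of its own. Moderate heating would then be enough for the loss. On the energy of the step, the forecaster reasoned that electronic energy left out the entropy gain of the free diatomic. It expected strong bonds to be exchanged for a ketene cumulene and the triple bond of the diatomic. It concluded that the step should be uphill.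

B: How high is the climb, then?

A: Unless something else is named, an energy here is an electronic energy at ωB97M-V/def2-TZVP on geometries from B3LYP-D3(BJ)/def2-SVP in the gas phase, and a barrier is counted from the reactant at its lowest located minimum. The calculation finds a barrier of 27.8 kcal/mol in electronic energy above the reactant at its lowest located minimum at ωB97M-V/def2-TZVP//B3LYP-D3(BJ)/def2-SVP in the gas phase. On the height of the climb, the blind forecast of 32.0 kcal/mol for the barrier in electronic energy above the reactant at its lowest located minimum at ωB97M-V/def2-TZVP//B3LYP-D3(BJ)/def2-SVP in the gas phase came out 4.2 kcal/mol too high.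

B: Where else can the count start?

A: The minimum at the reactant end of the path is a starting point of its own, and from there the calculation has a barrier of 27.8 kcal/mol in electronic energy above the minimum at the reactant end of the path at ωB97M-V/def2-TZVP//B3LYP-D3(BJ)/def2-SVP in the gas phase.

B: What do other levels give on the same structures?

A: On the geometries optimised at B3LYP-D3(BJ)/def2-SVP, the saddle point's and those of the minima on both sides, the barrier in electronic energy above the reactant at its lowest located minimum in the gas phase comes to 28.3 kcal/mol at B3LYP-D3(BJ)/def2-SVP, 27.5 kcal/mol at B3LYP/6-31G(d), 34.5 kcal/mol at PBE0-D3(BJ)/def2-SVP, 33.1 kcal/mol at ωB97X-D/def2-SVP and 27.8 kcal/mol at ωB97M-V/def2-TZVP.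

B: And each one against the level of the geometries?

A: Take these one at a time: set against B3LYP-D3(BJ)/def2-SVP, PBE0-D3(BJ)/def2-SVP//B3LYP-D3(BJ)/def2-SVP raises the barrier, counted from the reactant at its lowest located minimum, by 6.2 kcal/mol, both in electronic energy in the gas phase. Next, set against B3LYP-D3(BJ)/def2-SVP, ωB97X-D/def2-SVP//B3LYP-D3(BJ)/def2-SVP raises the barrier, counted from the reactant at its lowest located minimum, by 4.8 kcal/mol, both in electronic energy in the gas phase. Then, set against B3LYP-D3(BJ)/def2-SVP, B3LYP/6-31G(d)//B3LYP-D3(BJ)/def2-SVP moves the barrier, counted from the reactant at its lowest located minimum, by 0.8 kcal/mol, which counts as about the same, both in electronic energy in the gas phase.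

B: What does a surrounding continuum do to the count?

A: Four cases are at hand. First, going from the gas phase to a conductor-like polarizable continuum model of toluene at B3LYP-D3(BJ)/def2-SVP, in electronic energy, raises the barrier, counted from the reactant at its lowest located minimum, by 1.7 kcal/mol. Next, going from the gas phase to the SMD (solvation model based on density) continuum model of toluene at B3LYP-D3(BJ)/def2-SVP, in electronic energy, raises the barrier, counted from the reactant at its lowest located minimum, by 2.8 kcal/mol. Then, going from the gas phase to a conductor-like polarizable continuum model of acetonitrile at B3LYP-D3(BJ)/def2-SVP, in electronic energy, raises the barrier, counted from the reactant at its lowest located minimum, by 3.1 kcal/mol. Finally, going from the gas phase to the SMD (solvation model based on density) continuum model of acetonitrile at B3LYP-D3(BJ)/def2-SVP, in electronic energy, raises the barrier, counted from the reactant at its lowest located minimum, by 4.2 kcal/mol.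

B: Where does the step lead?

A: The path ends with an 11.1 kcal/mol reaction energy in electronic energy between the minima at the two ends of the path at ωB97M-V/def2-TZVP//B3LYP-D3(BJ)/def2-SVP in the gas phase. The same two ends show an 18.1 kcal/mol reaction energy in electronic energy between the minima at the two ends of the path at B3LYP-D3(BJ)/def2-SVP in the gas phase. The step closes with a 13.6 kcal/mol reaction energy in electronic energy between the separate, relaxed molecules of the two sides at ωB97M-V/def2-TZVP//B3LYP-D3(BJ)/def2-SVP in the gas phase. The blind forecast of 9.0 kcal/mol for the reaction energy in electronic energy between the separate, relaxed molecules of the two sides at ωB97M-V/def2-TZVP//B3LYP-D3(BJ)/def2-SVP in the gas phase came out 4.6 kcal/mol too low.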